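Given `C(c1ccccc1)([C@H]1OC[C@H]([C@H](O)C1)[N:4](CCC[CH2:6][Br:8])Cc1c(OC)cc(cc1)OC)c1ccccc1>>C1CC[N+:4]([C@@H]2CO[C@@H](C[C@H]2O)C(c2ccccc2)c2ccccc2)(Cc2ccc(OC)cc2OC)[CH2:6]1.[Br-:8]`, the forecaster reasoned that two neutral ends would become a cation and an anion. In kind, the step is a ring closure in which an amine expels bromide from its own chain. In the reactant, N4 carries a chain of four carbons with Br8 on its terminal carbon C6. The N4-C6 bond forms and the C6-Br8 bond breaks. The drawn product holds a new five-membered ring and a formal positive charge, and bromide is the anion.

The forecaster reasoned that nothing in the gas phase would ease this separation of charge, so the transition state should sit late. It expected heavy stretching of the carbon-bromine bond at that saddle point and much ionic character on the leaving bromide. The forming nitrogen-carbon bond was thought to stay longer than in the product. A primary carbon on a four-carbon tether should be open to backside attack. The tether might bend the line through nitrogen, carbon and bromine somewhat, but the forecaster judged that such a link would tolerate this. The benzyl and ring groups on nitrogen might hinder it a little, yet the forecaster thought that its alkyl substitution would make it a better nucleophile than a simple amine. The forecaster judged the neighbouring hydroxyl group to matter most. That group should lean toward the departing bromide and stabilize the anion through a weak contact. The reactant might hold its own internal contact from the hydroxyl group to nitrogen, and the forecaster reasoned that giving it up would offset part of the gain. Close ion-pair attraction should also help.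

OrbMol v2 (a neural network potential) supplied both energies and geometries. Counting starts at the path's first minimum, in gas-phase electronic energy. The step has a 26.8 kcal/mol barrier. The blind guess of 22.0 kcal/mol for the barrier lies 4.8 kcal/mol under the calculated value. The balance of the step is a reaction energy of 1.6 kcal/mol, between the minima at either end, where the products stay together as an ion pair. The path started from one starting conformer.

Next come the two changing bonds, and GFN2-xTB yielded the Wiberg bond orders. The reactant has a C6-Br8 length of 1.96 Å at the path's start. The saddle point then shows a bond order of 0.55 for C6-Br8 at the saddle point and C6-Br8 measuring 2.52 Å at the saddle point. The forecast of 2.60 Å for C6-Br8 is 0.08 Å longer than the calculated value. The new bond in the product has N4-C6 at 1.53 Å at the path's end. The saddle point shows a bond order of 0.31 for N4-C6 at the saddle point and N4-C6 measuring 2.09 Å at the transition state. The guess of 2.05 Å for N4-C6 is 0.04 Å shorter than the calculated value. These bond orders and lengths put the transition state earlier than the late one that was forecast. The potential was trained to match ωB97M-V/def2-TZVPD. The reaction energy is uphill only because nothing solvates the ions in the gas phase: in a polar solvent such a ring closure runs downhill, to the ammonium salt.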